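`[H]/N=[C:5](\[O:2]N)[NH:1][CH:8]=C`

The ring of atoms in which the bonds change is a ring of four at the saddle point, made of N1, C5, O2 and C8, and it belongs to this reaction: `[H]/N=[C:5](\[O:2]N)[NH:1][CH:8]=C>>N=[C:5]=[NH:1].C=[CH:8][O:2]N`. The steps of one class all share one pattern of changing bonds between the same elements; in this step a carbon-oxygen bond forms, a carbon-nitrogen bond breaks, a carbon-oxygen bond breaks and a carbon-nitrogen single bond becomes a double bond; the members are steps that start from one molecule, taken from two public data sets and computed anew. Of a structure only the changing bonds, and which of them have an atom in common, decide on membership; 10 non-hydrogen atoms is the largest member's size. The reactant is one open-chain molecule with C5 at its centre. C5 carries three groups: an imine nitrogen, doubly bonded and bearing one hydrogen, the oxygen O2, and the nitrogen N1. O2 has two neighbours, C5 and the nitrogen of an amino group. N1 bears one hydrogen and a vinyl group, which it holds at C8. C8 has one hydrogen and a double bond to a terminal methylene carbon. In the same step C8-O2 forms, N1-C8 breaks and C5-O2 breaks, and N1-C5 rises to a double bond. The single molecule comes apart into two. One is carbodiimide, where C5 now bears only its two double bonds to nitrogen. The other is a hydroxylamine derivative whose new bond C8-O2 puts the vinyl group on oxygen, with O2 now bearing that vinyl carbon and the amino nitrogen. One level throughout, B3LYP-D3(BJ)/def2-SVP, gas phase, geometries and harmonic frequencies included; in this class one molecule passes through the saddle point; each barrier is taken from the minimum at the reactant end of the path. A barrier with zero-point energy is the electronic barrier plus the change in the energy that vibrations retain at absolute zero. -4.2 kcal/mol: that is the correction of this step, whose barrier is 83.7 kcal/mol in electronic energy and 79.5 kcal/mol with zero-point energy. The class is counted over 134 steps: their median correction is -3.2 kcal/mol, and four in five of them fall between -4.0 kcal/mol and -2.3 kcal/mol; the step told here lies under that range. The rule to carry over: electronic barrier less 3.2 kcal/mol gives the barrier with zero-point energy, within 0.9 kcal/mol for at least four in five counted steps. On this step the rule predicts 80.5 kcal/mol, the calculation finds 79.5 kcal/mol, 1.0 kcal/mol away, outside the margin.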